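`C[C:4](N)=[O:2].NN=[CH2:7]`

On the carbonyl carbon C4 of acetamide sit a methyl group, an amino group and the doubly bonded oxygen O2. The partner is the hydrazone of formaldehyde: its carbon C7 is a methylene end that carries two hydrogens, one of them H7, and a double bond to a nitrogen, and that nitrogen bears an amino group. The step as drawn is `C[C:4](N)=[O:2].NN=[CH2:7]>>C[C:4](N)([OH:2])/[CH:7]=N\N`. What is called its class here: steps of two public data sets, computed anew, whose bonds form, break and change in order between the same elements and in the same pattern as this one's.

Both partners are neutral as drawn, and the single product holds every atom of the two. Two bonds form in this step. C4-C7 is a new carbon-carbon bond, and it joins the two molecules. O2-H7 is a new bond, and it places the hydrogen on the oxygen of the amide. One bond breaks: C7-H7, which held that hydrogen on the methylene end. C4-O2 drops to a single bond. Read as a whole, a carbon-hydrogen bond of the hydrazone adds across the carbonyl double bond of the amide, with the carbon end of that bond going to C4 and the hydrogen going to O2. The nitrogen-nitrogen bond and the carbon-nitrogen double bond of the hydrazone are drawn alike on both sides of the arrow, and the methyl and amino groups stay on C4. At the saddle point the reacting atoms form a ring of four atoms: C4, O2, H7 and C7. In the product C4 bears a hydroxyl group and the new carbon substituent beside its methyl and amino groups, and C7 bears one hydrogen.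

Both barriers are electronic energies in the gas phase, counted from the separated molecules, on geometries from B3LYP-D3(BJ)/def2-SVP. 72.9 kcal/mol at M06-2X/def2-TZVP, 71.8 kcal/mol at ωB97M-V/def2-TZVP: this step's barrier moves by -1.1 kcal/mol between the two. Of its class 89 steps are computed alike: for them that move has a median of +0.6 kcal/mol, and eight of ten lie between -0.9 kcal/mol and +1.2 kcal/mol: this step lies under the lower end of that span. Add the class's median to a barrier at M06-2X/def2-TZVP: in eight of ten or more of these steps the sum lay within 1.5 kcal/mol of the barrier at ωB97M-V/def2-TZVP; on a next step of the class allow for as much. This step's own sum, 73.5 kcal/mol, misses its barrier at ωB97M-V/def2-TZVP by 1.7 kcal/mol: more than the allowance; with nothing added the two barriers lie 1.1 kcal/mol apart; this step is one of the 89 steps counted.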